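`C1=[N:1][CH2:4][CH2:8]CO1`

At the saddle point the reacting atoms C4, H4 and C8 form a ring of three atoms, and every bond that is made or lost lies in it or next to it. The reactant `C1=[N:1][CH2:4][CH2:8]CO1` is a six-membered ring in which N1 is singly bonded to C4, C4 carries H4, and C4 is joined to the methylene carbon C8. In the product `C(OC[CH3:8])=[N+:1]=[CH-:4]` this ring is open. C4-H4 breaks and C8-H4 forms, so the hydrogen passes from one carbon to its neighbour. C8-C4 breaks in the same step, which cuts the ring and leaves C8 as the end of an ethyl group on oxygen. N1-C4 rises to a double bond, and the drawing places a positive formal charge on N1 and a negative one on C4.

The saddle point and the minima on both sides of it were optimised at B3LYP-D3(BJ)/def2-SVP in the gas phase; every other level enters as a single point on those structures. Two questions are open. How high is the barrier of this step? By how much does that number move when the level is changed?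

The convention comes first: what follows is electronic energy at B3LYP-D3(BJ)/def2-SVP in the gas phase wherever nothing else is named, with each barrier counted from the minimum at the reactant end of the path.

The shifts are taken before the barriers themselves. The dispersion term is treated alone: at B3LYP-D3(BJ)/def2-SVP, in electronic energy, the D3(BJ) dispersion term moves the barrier, counted from the minimum at the reactant end of the path, by 0.1 kcal/mol, which counts as about the same. For the next level, the calculation shows that going from B3LYP-D3(BJ)/def2-SVP to M06-2X/def2-TZVP//B3LYP-D3(BJ)/def2-SVP, in electronic energy in the gas phase, raises the barrier, counted from the minimum at the reactant end of the path, by 7.2 kcal/mol. For the remaining level, it shows that going from B3LYP-D3(BJ)/def2-SVP to ωB97M-V/def2-TZVP//B3LYP-D3(BJ)/def2-SVP, in electronic energy in the gas phase, raises the barrier, counted from the minimum at the reactant end of the path, by 7.4 kcal/mol.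

The barriers stand in the same order of levels. With the dispersion term left out, the calculation gives a barrier in electronic energy above the minimum at the reactant end of the path at B3LYP/def2-SVP//B3LYP-D3(BJ)/def2-SVP in the gas phase that comes to 81.8 kcal/mol. The next level gives a barrier in electronic energy above the minimum at the reactant end of the path at M06-2X/def2-TZVP//B3LYP-D3(BJ)/def2-SVP in the gas phase that comes to 89.0 kcal/mol. The remaining level gives a barrier in electronic energy above the minimum at the reactant end of the path at ωB97M-V/def2-TZVP//B3LYP-D3(BJ)/def2-SVP in the gas phase that comes to 89.2 kcal/mol.

What separates the open-chain product from the ring at each of these levels? At the level of the geometry the calculation gives a 53.6 kcal/mol reaction energy in electronic energy between the minima at the two ends of the path at B3LYP-D3(BJ)/def2-SVP in the gas phase. Next comes a 52.5 kcal/mol reaction energy in electronic energy between the minima at the two ends of the path at B3LYP/def2-SVP//B3LYP-D3(BJ)/def2-SVP in the gas phase. Then comes a 57.1 kcal/mol reaction energy in electronic energy between the minima at the two ends of the path at M06-2X/def2-TZVP//B3LYP-D3(BJ)/def2-SVP in the gas phase. The series closes with a 58.6 kcal/mol reaction energy in electronic energy between the minima at the two ends of the path at ωB97M-V/def2-TZVP//B3LYP-D3(BJ)/def2-SVP in the gas phase.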